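Start with what the drawing gives: `Cl[C:4]([CH:3]=[CH2:9])=[CH2:2].N#Cc1cccc([CH:6]=[O:5])c1>>N#Cc1cccc([C@@H:6]2[CH2:2][C:4](Cl)=[CH:3][CH2:9][O:5]2)c1`. The diene is `[CH2:9]=[CH:3][C:4](=[CH2:2])Cl`, with its chlorine on C4, and C2 and C9 are its two end carbons. The aldehyde in this reaction is `N#Cc1cccc([CH:6]=[O:5])c1`, whose carbonyl carbon C6 carries a 3-cyanophenyl group. The second reaction uses the same diene with `[O:5]=[CH:6]c1ccccc1Cl`, and there C6 carries a 2-chlorophenyl group: `Cl[C:4]([CH:3]=[CH2:9])=[CH2:2].Clc1ccccc1[CH:6]=[O:5]>>Clc1ccccc1[C@H:6]1[CH2:2][C:4](Cl)=[CH:3][CH2:9][O:5]1`.

Two bonds form, C2-C6 and C9-O5, and they close a six-membered ring made of C6, C2, C4, C3, C9 and O5. In that ring C4-C3 rises to a double bond, and C2-C4, C3-C9 and C6-O5 each drop to a single bond. The one change between the two reactions is the group on C6, and C6 gains a bond, so the change sits directly on a reacting atom. On the aryl ring, the chlorine stands next to the carbon that holds C6, and the cyano group stands one position beyond that.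

What does swapping one aryl group for the other do to the barrier? How far has each new bond come at the transition state? What charge do the reacting atoms carry there? Where does each reaction end?

For the energies, here the level is ωB97M-V/def2-TZVP//B3LYP-D3(BJ)/def2-SVP in the gas phase, energies are told in electronic energy and a barrier is measured from the separated molecules, save where something else is named. In the calculation, going from the 2-chlorophenyl member to the 3-cyanophenyl member raises the barrier in electronic energy above the separated molecules at ωB97M-V/def2-TZVP//B3LYP-D3(BJ)/def2-SVP in the gas phase by 1.1 kcal/mol, from 21.3 kcal/mol to 22.4 kcal/mol.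

Now to the transition state of each member. For what follows, the bond orders are of Wiberg's kind, in the IAO basis and the charges are IAO charges, at B3LYP-D3(BJ)/def2-SVP. Each member's transition state is an endo one, with the reacting atoms in a ring of six. Along the path, the transition state is central in both members.

The changed group stands on C6. The bonds to ask about are C2-C6, then C9-O5 at the oxygen of the same carbonyl, and then come the charges on the four atoms that take part in these two bonds. Set side by side, the two members are about the same in the share of its change in bond order that C2-C6 has made, the share of its change in bond order that C9-O5 has made, the charge on C2, the charge on C9, the charge on C6 and the charge on O5, all at the transition state.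

That leaves the end of the step, with the ring closed. Once the product has formed, the reaction energy in electronic energy between the separate, relaxed molecules of the two sides at ωB97M-V/def2-TZVP//B3LYP-D3(BJ)/def2-SVP in the gas phase for the 3-cyanophenyl member, -26.4 kcal/mol, is higher than that for the 2-chlorophenyl member, -27.6 kcal/mol.

The geometry optimisation has its own pair of barriers, and there the barrier in electronic energy above the separated molecules at B3LYP-D3(BJ)/def2-SVP in the gas phase for the 2-chlorophenyl member, 15.8 kcal/mol, is lower than that for the 3-cyanophenyl member, 16.9 kcal/mol.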